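`CC(C)(c1cccc(Cl)c1)[C:9]#[CH:5].C[S:1][OH:6]>>CC(C)(c1cccc(Cl)c1)[C:9](=[CH2:5])[S@@:1](C)=[O:6]`

`CC(C)(C1CC1)[C:9]#[CH:5].C[S:1][OH:6]>>CC(C)(C1CC1)[C:9](=[CH2:5])[S@:1](C)=[O:6]`

Taken from left to right as drawn, each of the two reactions is a syn addition of a sulfenic acid to an alkyne over five centres, giving the vinyl sulfoxide.

Both members share the sulfenic acid on the left-hand side, in which S1 bears a methyl group and O6, and O6 bears H6. Both also share the terminal alkyne unit, with C5 as its outer carbon and C9 as its inner carbon, bonded to a quaternary carbon that carries two methyl groups. Each left-hand side is two separate molecules, the acid and the alkyne. Each right-hand side is one molecule, the vinyl sulfoxide, in which C9 carries S1 and C5 is a methylene end. In both reactions the right-hand side has two bonds that the left-hand side lacks, C5-H6 and C9-S1, and O6-H6 is gone. C5-C9 is drawn as a triple bond on the left-hand side and as a double bond on the right-hand side; the sulfur-oxygen bond is drawn single on the left-hand side and double on the right-hand side. The one group that is changed stands on the quaternary carbon: a 3-chlorophenyl ring in the 3-chlorophenyl member, a cyclopropyl ring in the cyclopropyl member. On both sides this group sits further off from the atoms whose bonds change: the quaternary carbon stands between it and C9.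

A difference of 1.0 kcal/mol or less is too close to call; above that, the lower reaction energy is the more negative or less positive one; for both members the reaction energy is taken between the separate, relaxed molecules of the two sides, right-hand side less left-hand side; structures are not part of the comparison: reactants and products are those of B3LYP-D3(BJ)/def2-SVP, and so are the harmonic frequencies; the level B3LYP-D3(BJ)/def2-SVP and the gas phase are common to the four reaction energies; each free energy is that of ideal gases at 1 atm and 298.15 K; two molecules end as one in both reactions: translation and rotation are given up for vibration, a loss of entropy that the free energy counts and the electronic energy does not.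

Taken in electronic energy, the reaction energy is -27.6 kcal/mol in the 3-chlorophenyl member's case and -24.3 kcal/mol in the cyclopropyl member's: a difference of 3.3 kcal/mol, and the 3-chlorophenyl member lies lower.

In free energy, -10.7 kcal/mol is computed as the reaction energy of the 3-chlorophenyl member, -8.0 kcal/mol as that of the cyclopropyl member; the 3-chlorophenyl member's reaction energy is the lower of the two, by 2.7 kcal/mol.

The difference, the cyclopropyl member's reaction energy less the 3-chlorophenyl member's, is what a formal exchange would cost or give: the cyclopropyl member's reaction forwards together with the 3-chlorophenyl member's backwards.

From electronic energy to free energy, +16.9 kcal/mol is the shift of the 3-chlorophenyl member's reaction energy and +16.3 kcal/mol that of the cyclopropyl member's; that takes the difference from +3.3 kcal/mol to +2.7 kcal/mol: a change of 0.6 kcal/mol.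

For this class the count runs over 279 pairs, which draw on 200 reactions: a reaction energy shifts by 14.5 kcal/mol in the median, a difference by 0.4 kcal/mol (sizes only); eight in ten differences change by 0.7 kcal/mol at most; for the 191 pairs that can be ranked in electronic energy, the ranking in free energy is the same in 178, reversed in none and too close to call in 13; this pair was itself counted for the class.

Given a further pair from this class, the difference in electronic energy is kept as the estimate in free energy, with 0.7 kcal/mol either way covering eight cases out of ten; the lower member stays the lower in 178 of 191 pairs that can be ranked; one reaction energy alone shifts by 14.5 kcal/mol in the median, at least double the 0.4 kcal/mol of a difference; what is measured is the change of the kind of energy, not the error of the harmonic treatment.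

In this pair the difference changes by 0.6 kcal/mol, within the rule's 0.7 kcal/mol; and the 3-chlorophenyl member keeps the lower reaction energy from electronic energy to free energy.

How often such an estimate holds was counted on some computed cases of the class; for further cases it may hold less often.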